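`C[O:5][C@@:1](C)(O)/[N:7]=[C:6](/C)O`

Four atoms carry every change in this step, and at the saddle point they close a ring of four: C1, O5, C6 and N7. What has to be known about them? Start with the drawn reactant, `C[O:5][C@@:1](C)(O)/[N:7]=[C:6](/C)O`. The methoxy oxygen O5 is bonded to C1, a carbon that also bears a methyl group, a hydroxyl group and N7. N7 is doubly bonded to C6, which holds a methyl group and a hydroxyl group of its own. In the product, `C[O:5][C@:6](C)(O)/[N:7]=[C:1](/C)O`, the methoxy group stands on C6. So C6-O5 forms and C1-O5 breaks. C6-N7 drops to a single bond, and C1-N7 rises to a double bond. The two carbons exchange their roles across the nitrogen, and the whole step reads `C[O:5][C@@:1](C)(O)/[N:7]=[C:6](/C)O>>C[O:5][C@:6](C)(O)/[N:7]=[C:1](/C)O`.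

How high is the saddle point of this methoxy shift, and how far does the answer depend on the level that is asked? A convention is needed before any energy is quoted: the level is B3LYP-D3(BJ)/def2-SVP in the gas phase and the energies are given in electronic energy, unless something else is named; a barrier is counted from the minimum at the reactant end of the path. The saddle point and the minima on both sides were optimised there, and the two other levels are single points on those structures.

What does each change of level do to the barrier? For the one, in electronic energy in the gas phase, the change from B3LYP-D3(BJ)/def2-SVP to M06-2X/def2-TZVP//B3LYP-D3(BJ)/def2-SVP raises the barrier, counted from the minimum at the reactant end of the path, by 9.3 kcal/mol. For the other, in electronic energy in the gas phase, the change from B3LYP-D3(BJ)/def2-SVP to ωB97M-V/def2-TZVP//B3LYP-D3(BJ)/def2-SVP raises the barrier, counted from the minimum at the reactant end of the path, by 4.7 kcal/mol.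

Which barriers stand behind these shifts? In the same order of levels, keeping the structures of the saddle point and of the minima on both sides as B3LYP-D3(BJ)/def2-SVP gave them, the barrier in electronic energy above the minimum at the reactant end of the path in the gas phase is 43.4 kcal/mol at B3LYP-D3(BJ)/def2-SVP, 52.7 kcal/mol at M06-2X/def2-TZVP and 48.1 kcal/mol at ωB97M-V/def2-TZVP.

What remains to be asked is the energy between the two ends of the path. At the geometry's own level the computed value is a reaction energy in electronic energy between the minima at the two ends of the path at B3LYP-D3(BJ)/def2-SVP in the gas phase that comes to -10.6 kcal/mol. The second level yields a reaction energy in electronic energy between the minima at the two ends of the path at M06-2X/def2-TZVP//B3LYP-D3(BJ)/def2-SVP in the gas phase that comes to -8.7 kcal/mol. The third level returns a reaction energy in electronic energy between the minima at the two ends of the path at ωB97M-V/def2-TZVP//B3LYP-D3(BJ)/def2-SVP in the gas phase that comes to -9.3 kcal/mol.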